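Which of the numbers in my notes is "the barrier" of this step?

Start with the bonds in the step as drawn, `C[C:6]1=[CH:5]C[CH:2]=[CH:8]1.FC(F)[CH:7]=[O:9]>>C[C:6]1=[CH:8][C@@H:2]2C[C@H:5]1[O:9][C@H:7]2C(F)F`: C2-C7 forms and C5-O9 forms. In the same drawing C6-C5, C2-C8 and C7-O9 each drop to a single bond, and C8-C6 rises to a double bond.

The step drawn here, read from left to right, is a hetero-Diels-Alder reaction of a diene with a heterodienophile.

The five-membered ring carries a methyl group on C6, and C7 carries the difluoromethyl group. The methylene carbon between C2 and C5 takes no part in the bond changes, and in the product it bridges those two carbons. At the transition state the reacting atoms form a ring of six atoms, and the arrangement is exo, with the difluoromethyl group as the reference.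

So what has to be settled? How high does the saddle point stand? Which kind of energy is being quoted, and from which zero is it counted?

Let us fix a convention: energies are given in electronic energy at ωB97M-V/def2-TZVP//B3LYP-D3(BJ)/def2-SVP in the gas phase and a barrier is counted from the separated molecules, unless something else is named. On that footing the step has a barrier that comes to 14.9 kcal/mol in electronic energy above the separated molecules at ωB97M-V/def2-TZVP//B3LYP-D3(BJ)/def2-SVP in the gas phase.

That is the bare electronic number, and the other kinds of energy belong to the same saddle point. Bring in the zero-point energy and the calculation gives a barrier that comes to 17.1 kcal/mol in electronic energy with zero-point energy above the separated molecules at ωB97M-V/def2-TZVP//B3LYP-D3(BJ)/def2-SVP in the gas phase. For enthalpy, the step has a barrier that comes to 16.2 kcal/mol in enthalpy above the separated molecules at ωB97M-V/def2-TZVP//B3LYP-D3(BJ)/def2-SVP in the gas phase.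

The quantity of activation that enters a rate constant is the difference between the transition state and the reactants at a given temperature and standard state.

With the harmonic treatment of the vibrations, the step shows a barrier that comes to 30.2 kcal/mol in free energy (harmonic, 1 atm) above the separated molecules at ωB97M-V/def2-TZVP//B3LYP-D3(BJ)/def2-SVP in the gas phase. Handling the low modes after Grimme, the same saddle point comes out with a barrier that comes to 30.6 kcal/mol in free energy (low modes after Grimme, 1 atm) above the separated molecules at ωB97M-V/def2-TZVP//B3LYP-D3(BJ)/def2-SVP in the gas phase. Turn to the standard state, and the harmonic treatment gives a barrier that comes to 28.4 kcal/mol in free energy (harmonic, 1 M) above the separated molecules at ωB97M-V/def2-TZVP//B3LYP-D3(BJ)/def2-SVP in the gas phase. The Grimme treatment there gives a barrier that comes to 28.7 kcal/mol in free energy (low modes after Grimme, 1 M) above the separated molecules at ωB97M-V/def2-TZVP//B3LYP-D3(BJ)/def2-SVP in the gas phase.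

All of these count from the separated molecules. The two molecules can also form a complex, and that minimum is a second zero. From it the step has a barrier that comes to 19.4 kcal/mol in electronic energy above the complex of the two partners at ωB97M-V/def2-TZVP//B3LYP-D3(BJ)/def2-SVP in the gas phase. The same zero also carries a barrier that comes to 22.4 kcal/mol in free energy (low modes after Grimme, 1 atm) above the complex of the two partners at ωB97M-V/def2-TZVP//B3LYP-D3(BJ)/def2-SVP in the gas phase.

How far apart do the two zeros lie? Counted from the complex of the two partners the barrier in electronic energy at B3LYP-D3(BJ)/def2-SVP in the gas phase is 6.9 kcal/mol higher than counted from the separated molecules. One caution: in a basis of this size each partner borrows the other's basis functions once the two are close, which lowers the complex and the transition state by a few kcal/mol against the separated molecules (basis-set superposition).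

Where does the step lead? The path ends at `CC1=C[C@@H]2C[C@H]1O[C@H]2C(F)F`. The step has a reaction energy that comes to -10.7 kcal/mol in electronic energy between the minima at the two ends of the path at B3LYP-D3(BJ)/def2-SVP in the gas phase. The step shows a reaction energy that comes to -14.7 kcal/mol in electronic energy between the minima at the two ends of the path at ωB97M-V/def2-TZVP//B3LYP-D3(BJ)/def2-SVP in the gas phase.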